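`N#C[C:6]1=[C:9]([N+](=O)[O-])[C@H:3]2O[C@@H:1]1[CH:7]=[CH:4]2>>N#C[c:6]1[c:9]([N+](=O)[O-])[cH:3]o[cH:1]1.[CH:4]#[CH:7]`

`N#C[C:6]1=[C:9](c2ccccc2F)[C@H:3]2O[C@@H:1]1[CH:7]=[CH:4]2>>N#C[c:6]1[c:9](-c2ccccc2F)[cH:3]o[cH:1]1.[CH:4]#[CH:7]`

The two reactions drawn here belong to one class: read from left to right, each is a retro-Diels-Alder loss of an alkyne from a 7-oxanorbornadiene to a furan.

One group separates the two starting materials: the nitro member carries a nitro group on C9, and the 2-fluorophenyl member carries a 2-fluorophenyl ring on that same carbon. Everything else in the two drawings is shared. Each molecule is a bridged bicycle: a six-membered carbon ring made up of C1, C6, C9, C3, C4 and C7, with one oxygen bridging C1 and C3. The ring holds two double bonds, C9-C6 and C7-C4. C6 carries a cyano group in both members.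

Two bonds break in both reactions, C3-C4 and C1-C7, and no bond forms between atoms that were apart. C7-C4, a double bond in the reactant, leaves as the triple bond of acetylene. In the five-membered ring that remains, C3-C9 and C6-C1 gain double-bond character and C9-C6 drops to a single bond. The oxygen keeps its bonds to C1 and C3.

The changed group stands on C9. Neither breaking bond touches C9, but C9 is bonded directly to C3, so the group sits next to a carbon whose bond to C4 breaks. C1, the other carbon with a breaking bond, lies two bonds from C9 through C6. The products of each reaction are acetylene and a furan with the cyano group on C6 and the member's own group on C9.

The barriers are given in electronic energy, all of them at B3LYP-D3(BJ)/def2-SVP; the two barriers have the same kind of zero: the reactant at its lowest located minimum; no structure is optimised anew in the solvent model: the geometries are the gas-phase ones; a gap is called only where it is larger than 1.0 kcal/mol. In the gas phase the barrier is 37.1 kcal/mol for the nitro member and 39.1 kcal/mol for the 2-fluorophenyl member; between the two lies a gap of 2.0 kcal/mol, the nitro member being the lower. The nitro member comes to a barrier of 36.3 kcal/mol in a conductor-like polarizable continuum model of acetonitrile, the 2-fluorophenyl member to one of 39.3 kcal/mol, a gap of 3.0 kcal/mol with the nitro member as the lower. The change from the gas phase to the conductor-like model of acetonitrile moves the nitro member's barrier by -0.8 kcal/mol and the 2-fluorophenyl member's by +0.2 kcal/mol; the gap between the two, counted as the 2-fluorophenyl member's barrier less the nitro member's, changes from +2.0 kcal/mol to +3.0 kcal/mol, by 1.0 kcal/mol. With 202 pairs of 157 reactions of this class counted, a gap moves by 0.3 kcal/mol in the median where a barrier moves by 0.2 kcal/mol (sizes alone), and by 0.5 kcal/mol or less in eight pairs of ten; 95 of the pairs have a gap that is called in the gas phase: in the conductor-like model of acetonitrile the order is kept in 90 of these, turned round in none and too close to call in 5; the count takes in this pair too. Turning to a further pair of the class, the gap in the gas phase carries over to the conductor-like model of acetonitrile as it is, within 0.5 kcal/mol in eight cases of ten; a single barrier moves no further here than a gap: 0.2 kcal/mol in the median against 0.3 kcal/mol; the 0.5 kcal/mol comes from the spread of the gaps' moves and says nothing of the error of the continuum model. Worked on this pair: a move of 1.0 kcal/mol, beyond the allowance of 0.5 kcal/mol; and the order stands: the lower barrier is the nitro member's in the gas phase and in the conductor-like model of acetonitrile.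

How often such an estimate holds was counted on some computed cases of the class; for further cases it may hold less often.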